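How high is the barrier for this ring closure, and how far does that number differ from one surrounding to another?

Look at the groups on the reacting atoms as the reaction is drawn: `CC(=O)/[CH:7]=[N+:8](\C)[CH2-:2].N#C/[CH:9]=[CH:5]\C#N>>CC(=O)[C@@H:7]1[N:8](C)[CH2:2][C@H:5](C#N)[C@@H:9]1C#N`. In the left-hand partner, C7 carries an acetyl group and one hydrogen, and a double bond joins it to N8. N8 bears the formal plus charge and a methyl group, and its third neighbour is C2, a methylene end with the formal minus charge. So C7, N8 and C2 make a chain of three atoms, and its two end carbons, C7 and C2, are the ones that take part in new bonds. In the other partner, a double bond joins C9 and C5, and each of these carbons carries one cyano group and one hydrogen. The two cyano groups stand on the same side of that double bond as drawn.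

Now count what changes. The product has a five-membered ring of four carbons and one nitrogen. Walk round it: C7 is bonded to N8, N8 to C2, C2 to C5, C5 to C9, and C9 back to C7. The two links that neither partner has are C7-C9 and C2-C5, so two bonds form, one at each end of the three-atom chain. C9-C5 and C7-N8 each drop to a single bond. The acetyl group stays on C7, the methyl group stays on N8, and each cyano group stays on its carbon, now in the ring. Nothing leaves: every atom of the two partners is in the product, and the formal charges of the left-hand partner are gone from the drawing.

The transition state of this step is endo, with the acetyl carbonyl group s-cis to the reacting C7-N8 double bond. What remains is the height of the barrier.

No structure was relaxed in a solvent: each number there rests on single points at the gas-phase geometries and is set against the gas phase; energies are electronic, at B3LYP-D3(BJ)/def2-SVP, the barrier counted from the complex of the two partners; 0.5 kcal/mol or less counts as about the same.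

The calculation finds a barrier of 1.7 kcal/mol in the gas phase.

In the conductor-like model acetonitrile lowers the barrier by 0.8 kcal/mol and toluene lowers it by 0.4 kcal/mol: the second counts as about the same as in the gas phase.

In SMD acetonitrile lowers the barrier by 1.2 kcal/mol and toluene lowers it by 0.4 kcal/mol: the second counts as about the same as in the gas phase.

For each solvent the two continuum models, the conductor-like one and SMD, give barriers within 0.5 kcal/mol of each other.

Now back to the five atoms that make up the ring of the product.

The charges are IAO charges.

The labelled atoms are C7 with its acetyl group, N8 with its methyl group, the methylene carbon C2, and C9 and C5 with their cyano groups; at them C7-C9 and C2-C5 form, and C9-C5 and C7-N8 each drop to a single bond.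

Signs aside, the labelled atoms bear about as much charge at the transition state as at the reactant end of the path.

Of every 100 steps computed alike whose labelled atoms bear about as much charge, signs aside, at the transition state, acetonitrile in the conductor-like model lowers the barrier in 51, leaves it about the same in 33 and raises it in 16: this step is one of the 51 with the lower barrier; in SMD acetonitrile lowers this step's barrier.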